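`Cl[C:8]1=[CH:4][CH2:2][C:1](=[O:6])[CH2:9]1>>[O+:6]#[C-:1].Cl[C:8]([CH:4]=[CH2:2])=[CH2:9]`

`Cc1ccc([C:8]2=[CH:4][CH2:2][C:1](=[O:6])[CH2:9]2)cc1>>Cc1ccc([C:8]([CH:4]=[CH2:2])=[CH2:9])cc1.[C-:1]#[O+:6]`

One class holds both reactions shown: taken from left to right as drawn, either one is a cheletropic loss of carbon monoxide from a cyclic ketone to a diene.

Both the chloro member and the 4-methylphenyl member have the same five-membered ring on the left-hand side: a ketone whose carbonyl carbon C1 carries O6 and is flanked by the methylene carbons C2 and C9, with C4 and C8 sharing the ring's carbon-carbon double bond. On the right-hand side of each stand two molecules: carbon monoxide and an open-chain diene with the carbon sequence C2, C4, C8, C9. The bond changes are the same in both reactions. C2-C1 and C9-C1 break, and neither exists on the right-hand side. C1-O6, drawn double on the left, is drawn triple on the right. C2-C4 rises to a double bond, C8-C9 rises to a double bond, and C4-C8 drops to a single bond. The one group changed is the one on C8: a chlorine atom in the chloro member, a 4-methylphenyl ring joined through one of its ring carbons in the 4-methylphenyl member. It sits on C8 on both sides of each reaction. C8 is itself an atom whose bonds change, and it stands next to C9, whose bond to C1 breaks.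

Which member has the lower, that is the more negative, reaction energy is said only for differences above 1.0 kcal/mol; reactants and products keep the structures optimised at B3LYP-D3(BJ)/def2-SVP, at whichever level their energy is computed; only the level changes; the reaction energies stay electronic and in the gas phase; both reaction energies are defined alike: the difference between the separate, relaxed molecules of the two sides, with the left-hand side subtracted.

At B3LYP/def2-SVP the chloro member shows a reaction energy of 25.2 kcal/mol, the 4-methylphenyl member one of 29.6 kcal/mol: a difference of 4.4 kcal/mol, and the chloro member lies lower.

At B3LYP-D3(BJ)/def2-SVP, 28.3 kcal/mol is computed as the reaction energy of the chloro member, 32.3 kcal/mol as that of the 4-methylphenyl member; the chloro member's reaction energy is the lower of the two, by 4.0 kcal/mol.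

The 4-methylphenyl member's reaction energy less the chloro member's equals the energy of an exchange on paper, in which the 4-methylphenyl member's reaction runs forwards and the chloro member's backwards.

As the level changes, the chloro member's reaction energy shifts by +3.1 kcal/mol, the 4-methylphenyl member's by +2.7 kcal/mol; that takes the difference from +4.4 kcal/mol to +4.0 kcal/mol: a change of 0.4 kcal/mol.

The count for this class covers 320 pairs built from 264 reactions: a reaction energy shifts by 3.9 kcal/mol in the median, a difference by 0.2 kcal/mol (sizes only); eight in ten differences change by 0.4 kcal/mol at most; a lower member is named at B3LYP/def2-SVP in 192 pairs; at B3LYP-D3(BJ)/def2-SVP that member stays lower in 178, gives way in none, and the call is too close in 14; that count includes this pair.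

Looking ahead to the next pair of this class, estimate the difference at B3LYP-D3(BJ)/def2-SVP by the one at B3LYP/def2-SVP; eight times out of ten the two lie within 0.4 kcal/mol; of the 192 ranked pairs the ranking survives in 178; one reaction energy alone shifts by 3.9 kcal/mol in the median, at least double the 0.2 kcal/mol of a difference; agreement between the two settings is counted; the accuracy of either level is a separate matter.

In this pair the difference changes by 0.4 kcal/mol, within the rule's 0.4 kcal/mol; and the chloro member keeps the lower reaction energy from B3LYP/def2-SVP to B3LYP-D3(BJ)/def2-SVP.

How often such an estimate holds was counted on some computed cases of the class; for further cases it may hold less often.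

On the same geometries the more reliable ωB97M-V/def2-TZVP gives reaction energies of +24.0 kcal/mol for the chloro member and +26.6 kcal/mol for the 4-methylphenyl member.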